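`C[C:3](=O)[CH2:1]O[C:4](=O)[NH2:6]>>O=[C:4]1O[CH2:1]1.C[C:3](=O)[NH2:6]` Which atom of the carbamate group, and which atom of the methylene group, stands at its most positive or most negative at the transition state of the three places? The reactant `C[C:3](=O)[CH2:1]O[C:4](=O)[NH2:6]` is an acetyl group joined through a methylene group and an oxygen atom to a carbamate group. The products are a three-membered lactone, `O=[C:4]1O[CH2:1]1`, and an amide, `C[C:3](=O)[NH2:6]`. C1-C4 and C3-N6 form; C1-C3 and C4-N6 break. The reacting atoms form a ring of four atoms at the transition state, and the product end of the path is one complex in which the product molecules lie side by side.

Reactant end of the path, transition state, product end: in that order, the labelled atoms' IAO charges, at B3LYP-D3(BJ)/def2-SVP, in e: C1 -0.09, -0.29, -0.14; C3 0.38, 0.43, 0.44; N6 -0.49, -0.31, -0.47; C4 0.58, 0.57, 0.54. N6 is the amino nitrogen of the carbamate group and C1 is the methylene carbon between the acetyl group and the ester oxygen: at the transition state N6 is more positive than at the reactant end of the path, by 0.18 e, and than at the product end, by 0.16 e; at the transition state C1 is more negative than at the reactant end of the path, by 0.20 e, and than at the product end, by 0.15 e.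

The Wiberg bond orders (IAO basis, at B3LYP-D3(BJ)/def2-SVP) of the bonds that change, again at the reactant end of the path, the transition state and the product end: C1-C4 0.00, 0.39, 0.96; C3-N6 0.00, 0.75, 1.26; C1-C3 0.95, 0.27, 0.00; C4-N6 1.19, 0.77, 0.00. C1-C3 joins the methylene carbon to the ketone carbon, and C4-N6 joins the carbamate carbon to its amino nitrogen: at the transition state C1-C3, which breaks, has gone through 72% of its change in bond order, the most among the bonds that form or break, and C4-N6, which breaks, through 36%, the least. Over the bonds that form or break (C1-C4, C3-N6, C1-C3 and C4-N6) the synchronicity at the transition state comes to 0.82; at 1 all of them would have gone through the same share of their change in bond order. C1-C4 is the bond that makes the lactone ring: C1-C4 makes up 50% of the stretching of the four forming and breaking bonds in the transition state's imaginary mode (492i cm-1): the largest share. Added up over the changing bonds that end at one atom, the Wiberg orders at the reactant end of the path, at the transition state and at the product end come to: N6 (C3-N6 and C4-N6): 1.19, 1.52, 1.26, highest at the transition state; C1 (C1-C4 and C1-C3): 0.95, 0.66, 0.96, lowest at the transition state. Of every 100 labelled nitrogen and oxygen atoms, in the steps computed for this set as this one was, that have two or more changing bonds and are more positive at the transition state than at either end of the path, the sum of these bonds' orders is highest at the transition state, by 0.10 or more against both ends, in 97, neither highest nor lowest by that much in 2, and lowest in 1; N6 is one of the 97 with the highest sum at the transition state. For this exchange of the amino group between the two carbonyl carbons the calculation gives a barrier in electronic energy above the minimum at the reactant end of the path at ωB97M-V/def2-TZVP//B3LYP-D3(BJ)/def2-SVP in the gas phase that comes to 87.8 kcal/mol.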